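What could the forecaster see? It saw the drawn reaction, `C[CH:2]=[N+:7]=[N-:1].C[C:6](C1CCCC1)=[CH2:9]>>C[C@@H:2]1[N:7]=[N:1][C@@:6](C)(C2CCCC2)[CH2:9]1`, with the level and the medium named. It also saw which bonds change. It saw no number of the calculation: no length, no bond order, no energy.

As drawn, from left to right, this step is a 1,3-dipolar cycloaddition of a diazo compound to an alkene.

Partner A is `C[CH:2]=[N+:7]=[N-:1]`, which bears N1, C2 and N7, and partner B is `[CH2:9]=[C:6](C)C1CCCC1`, which bears C6 and C9. The drawing can be read directly. C2 carries a methyl group and a hydrogen, C6 carries a methyl group and a cyclopentyl group, and C9 is a methylene end. C2-C9 and N1-C6 form, C9-C6 drops to a single bond, and C2-N7 drops to a single bond. The product is a ring of five atoms, with N7 and N1 joined by a double bond.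

What could be argued from that drawing alone? The forecaster reasoned that C2 would act as the nucleophilic end of the dipole. It expected C2-C9 to lead at the exposed methylene end C9. The forecaster argued that the two alkyl groups on C6 would stabilise any positive character there and that N1-C6 would lag. From this the forecaster expected a transition state with C2-C9 fairly advanced and N1-C6 still long. The forecaster reasoned that alkyl groups on both partners would weaken the main orbital interaction between dipole and alkene, but was mistaken about the methyl group on C2, which raises the dipole's HOMO and so strengthens that interaction. It expected a further cost around C6. It guessed a height for the barrier from these two costs. The forecaster concluded that the transition state would be early because the forming bonds would still be long.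

Each of those claims needs checking, and the first thing to establish is whether one transition state joins the two sides. The path has a single stage, and the transition state on it has a single imaginary frequency of 456i cm-1. What moves in that mode? C2-C9 makes up 65% of the stretching of the two forming bonds in the imaginary mode, and N1-C6 makes up 35% of the stretching of the two forming bonds in the imaginary mode.

How long are the forming bonds at that point? The optimised structure has C2-C9 measuring 2.25 Å at the transition state. The forecast of 2.15 Å for C2-C9 is 0.10 Å shorter than the calculated value and counts as a hit. The second forming bond needs the same check, and here the calculation has N1-C6 measuring 2.33 Å. The forecast of 2.60 Å for N1-C6 is 0.27 Å longer than the calculated value. For scale, the product has C2-C9 measuring 1.54 Å at the product end of the path and N1-C6 measuring 1.50 Å.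

A length leaves open how much bond exists at a given distance. That calls for a second measure. By bond order is meant the Wiberg bond order in the IAO basis, by charge the IAO charge, at B3LYP-D3(BJ)/def2-SVP. The forming bonds come out as C2-C9 with a bond order of 0.34 at the transition state and N1-C6 with a bond order of 0.26. Beside them stand C2-N7 with a bond order of 1.29, C9-C6 with a bond order of 1.58 and N7-N1 with a bond order of 2.25.

Where does that place the transition state on the way from one side to the other? C2-C9 has covered 34% of the way to its product bond order, and N1-C6 has covered 27% of the way to its product bond order. On average the two forming bonds stand at 31% of their change in bond order. The blind forecast that the transition state would be early holds: this is an early transition state.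

Has any charge passed between the molecules by this point? Partner A has given up 0.06 e of charge at the transition state, and partner B has taken up 0.06 e of charge at the transition state.

What remains is cost, and a cost means nothing until its terms are fixed. What follows is electronic energy at M06-2X/def2-TZVP on geometries from B3LYP-D3(BJ)/def2-SVP in the gas phase, with each barrier counted from the separated molecules, wherever nothing else is named. How do the two ends of the path compare? For the whole step there is a -39.1 kcal/mol reaction energy at M06-2X/def2-TZVP//B3LYP-D3(BJ)/def2-SVP in the gas phase, in electronic energy, between the separate, relaxed molecules of the two sides.

What does the climb ask of each partner? The electronic distortion energy of partner A at B3LYP-D3(BJ)/def2-SVP in the gas phase, 18.1 kcal/mol, is larger than that of partner B, 7.0 kcal/mol. And what comes back from their contact? The 18.1 kcal/mol of electronic energy to distort partner A, the 7.0 kcal/mol of electronic energy to distort partner B and the electronic interaction energy of -13.9 kcal/mol between them add up to the barrier of 11.2 kcal/mol in electronic energy above the separated molecules at B3LYP-D3(BJ)/def2-SVP in the gas phase.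

One height is still open. The calculation arrives at a 16.9 kcal/mol barrier at M06-2X/def2-TZVP//B3LYP-D3(BJ)/def2-SVP in the gas phase, in electronic energy, above the separated molecules. The blind forecast of 19.0 kcal/mol for the barrier in electronic energy above the separated molecules at M06-2X/def2-TZVP//B3LYP-D3(BJ)/def2-SVP in the gas phase lies 2.1 kcal/mol over the calculated value.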